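On seeing `CO[C:8](=[CH2:1])[O:3][CH2:7][C:6](c1cccc(C#N)c1)=[CH2:2]>>CO[C:8]([CH2:1][CH2:2][C:6](c1cccc(C#N)c1)=[CH2:7])=[O:3]`, the forecaster pictured six atoms passing through one cyclic transition state. The step drawn here, read from left to right, is a Claisen-type [3,3]-sigmatropic rearrangement of an allyl vinyl or allyl aryl ether, sulfide or amine. Reading the drawing for my own notes: C1 is double-bonded to C8, and C8 carries the methoxy group and O3. O3 is joined to C7, C7 to C6, and C6 carries the aryl ring with its cyano group and the methylene end C2. On the right of the arrow C1-C2 is a new bond and O3-C7 is lost, C1-C8 and C2-C6 have dropped from double to single bonds, C8 is the carbonyl carbon of a methyl ester, and C6 and C7 are joined by the double bond of a terminal alkene.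

The forecaster reasoned that the methoxy group on C8 would push electron density into the double bond. It reasoned that this group should also stabilise positive character at C8 as the carbon-oxygen bond stretched. The aryl ring on C6 was thought to conjugate with the allyl part and to stabilise the charge shift. The meta cyano group was thought to pull electrons weakly and to oppose that slightly. The forecaster judged that a boat geometry would force the two fragments to eclipse. It reasoned that the boat should cost energy against a staggered chair, and it expected a barrier lifted by that cost. From all this one would expect long partial bonds: the forming C1-C2 bond should be long, and the breaking O3-C7 bond should be stretched past a normal single bond. The forecaster concluded that bond breaking and bond making would both be partly advanced, and that the transition state would be central.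

Now the calculation, starting from geometry. The optimised saddle point is a boat. It has a single imaginary frequency of 508i cm-1, and the path has a single stage.

Start at the oxygen end. The ether side begins with an O3-C7 distance of 1.42 Å at the reactant end of the path, and then the saddle point has an O3-C7 distance of 1.82 Å at the transition state. The forecast of 1.95 Å for O3-C7 came out 0.13 Å too long, which counts as a hit.

Now the carbon ends. The finished bond has a C1-C2 distance of 1.54 Å at the product end of the path, and the saddle point has a C1-C2 distance of 2.46 Å at the transition state. The forecast of 2.25 Å for C1-C2 came out 0.21 Å too short.

For how far each bond has come, charges are IAO charges and bond orders are Wiberg bond orders in the IAO basis, at B3LYP-D3(BJ)/def2-SVP. The saddle point carries a C1-C2 bond order of 0.27 at the transition state and an O3-C7 bond order of 0.51. Around the ring it also shows a C8-O3 bond order of 1.30 and a C7-C6 bond order of 1.27. Beside them stand a C1-C8 bond order of 1.47 and a C6-C2 bond order of 1.54. On the charges, the reactant end has O3 with a charge of -0.35 e at the reactant end of the path and the saddle point has O3 with a charge of -0.43 e at the transition state. In the motion across the saddle, of the stretching of the two forming and breaking bonds in the imaginary mode, O3-C7 makes up 70%. C1-C2 stands at 27% of its change in bond order at the transition state, and O3-C7 stands at 46% of its change in bond order. On average the two forming and breaking bonds stand at 37% of their change in bond order. At the transition state, O3-C7 is further along than C1-C2. The blind forecast that the transition state would be central does not hold: this is an early transition state.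

Energies come at the end of these notes. Unless something else is named, an energy here is an electronic energy at ωB97M-V/def2-TZVP on geometries from B3LYP-D3(BJ)/def2-SVP in the gas phase, and a barrier is counted from the minimum at the reactant end of the path. Between the two ends the calculation has a reaction energy in electronic energy between the minima at the two ends of the path at ωB97M-V/def2-TZVP//B3LYP-D3(BJ)/def2-SVP in the gas phase that comes to -37.5 kcal/mol. One comparison point for the climb is a barrier in electronic energy above the minimum at the reactant end of the path at B3LYP-D3(BJ)/def2-SVP in the gas phase that comes to 20.5 kcal/mol. As for the medium, going from the gas phase to the SMD (solvation model based on density) continuum model of acetonitrile at B3LYP-D3(BJ)/def2-SVP, in electronic energy, moves the barrier, counted from the reactant at its lowest located minimum, by 0.9 kcal/mol, which counts as about the same. Going from the gas phase to the SMD (solvation model based on density) continuum model of toluene at B3LYP-D3(BJ)/def2-SVP, in electronic energy, moves the barrier, counted from the reactant at its lowest located minimum, by 0.5 kcal/mol, which counts as about the same. Another comparison point is a barrier in electronic energy above the minimum at the reactant end of the path at B3LYP-D3(BJ)/6-31G(d)//B3LYP-D3(BJ)/def2-SVP in the gas phase that comes to 19.0 kcal/mol. Next comes a barrier in electronic energy above the minimum at the reactant end of the path at M06-2X/6-31G(d)//B3LYP-D3(BJ)/def2-SVP in the gas phase that comes to 25.9 kcal/mol. Beside that stands a barrier in electronic energy above the minimum at the reactant end of the path at M06-2X/6-311+G(d,p)//B3LYP-D3(BJ)/def2-SVP in the gas phase that comes to 25.9 kcal/mol. The method named above gives a barrier in electronic energy above the minimum at the reactant end of the path at ωB97M-V/def2-TZVP//B3LYP-D3(BJ)/def2-SVP in the gas phase that comes to 25.5 kcal/mol. The blind forecast of 31.0 kcal/mol for the barrier in electronic energy above the minimum at the reactant end of the path at ωB97M-V/def2-TZVP//B3LYP-D3(BJ)/def2-SVP in the gas phase came out 5.5 kcal/mol too high.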